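`C[S:2][O:3][C:1]1([C:7]#[C:6]CC#N)CCC1`

Five atoms make up the ring in which the bonds change at the transition state: C1, C7, C6, S2 and O3, in the reaction `C[S:2][O:3][C:1]1([C:7]#[C:6]CC#N)CCC1>>C[S@@:2](=[O:3])[C:6](CC#N)=[C:7]=[C:1]1CCC1`.

As drawn, from left to right, this step is a [2,3]-sigmatropic rearrangement of a propargylic sulfenate to an allenyl sulfoxide.

Read from the drawing, C6-S2 forms and C1-O3 breaks, while O3-S2 and C7-C1 each rise to a double bond and C6-C7 drops from a triple to a double bond. What has to be known before anyone quotes a barrier for this change? How high is the saddle point, and in which kind of energy? Does the figure depend on the method, and does it depend on the medium?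

A height means nothing until its terms are fixed, and here what follows is electronic energy at ωB97M-V/def2-TZVP on geometries from B3LYP-D3(BJ)/def2-SVP in the gas phase, with each barrier counted from the reactant at its lowest located minimum, wherever nothing else is named. On those terms the step has a barrier of 19.1 kcal/mol above the reactant at its lowest located minimum, in electronic energy at ωB97M-V/def2-TZVP//B3LYP-D3(BJ)/def2-SVP in the gas phase.

What happens once the molecule is allowed to vibrate? Zero-point motion brings the step to a barrier of 18.1 kcal/mol above the reactant at its lowest located minimum, in electronic energy with zero-point energy at ωB97M-V/def2-TZVP//B3LYP-D3(BJ)/def2-SVP in the gas phase. The next kind of energy is enthalpy, and the calculation arrives at a barrier of 17.6 kcal/mol above the reactant at its lowest located minimum, in enthalpy at ωB97M-V/def2-TZVP//B3LYP-D3(BJ)/def2-SVP in the gas phase. Set beside the geometry's own electronic energy, the barrier, counted from the reactant at its lowest located minimum, falls by 1.5 kcal/mol when enthalpy takes the place of electronic energy at B3LYP-D3(BJ)/def2-SVP in the gas phase.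

And the free energy? The saddle point stands at a barrier of 19.9 kcal/mol above the reactant at its lowest located minimum, in free energy (harmonic, 1 atm) at ωB97M-V/def2-TZVP//B3LYP-D3(BJ)/def2-SVP in the gas phase. The comparison with the bare figure runs like this: the barrier, counted from the reactant at its lowest located minimum, moves by 0.8 kcal/mol when free energy (harmonic, 1 atm) takes the place of electronic energy at B3LYP-D3(BJ)/def2-SVP in the gas phase: the two values count as about the same.

The soft vibrations still need a closer look. The treatment of low modes after Grimme gives each vibration an entropy between that of a harmonic oscillator and that of a free rotor, closer to the rotor the softer the vibration, while zero-point energy and enthalpy stay harmonic. With that treatment the step has a barrier of 19.0 kcal/mol above the reactant at its lowest located minimum, in free energy (low modes after Grimme, 1 atm) at ωB97M-V/def2-TZVP//B3LYP-D3(BJ)/def2-SVP in the gas phase.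

Does the standard state matter? On the other standard state the harmonic treatment gives a barrier of 19.9 kcal/mol above the reactant at its lowest located minimum, in free energy (harmonic, 1 M) at ωB97M-V/def2-TZVP//B3LYP-D3(BJ)/def2-SVP in the gas phase. The treatment of low modes, on that state, gives a barrier of 19.0 kcal/mol above the reactant at its lowest located minimum, in free energy (low modes after Grimme, 1 M) at ωB97M-V/def2-TZVP//B3LYP-D3(BJ)/def2-SVP in the gas phase.

What does a change of method do, with the structures held as they are? The barrier in electronic energy above the reactant at its lowest located minimum in the gas phase, always with the saddle point and the minima on both sides as optimised at B3LYP-D3(BJ)/def2-SVP, comes to 19.2 kcal/mol at B3LYP-D3(BJ)/def2-SVP, 20.6 kcal/mol at B3LYP/6-31G(d), 25.3 kcal/mol at M06-2X/6-31G(d), 21.6 kcal/mol at M06-2X/def2-TZVP and 19.1 kcal/mol at ωB97M-V/def2-TZVP. Each can be set against the level that supplied the geometries. For the first comparison, from B3LYP-D3(BJ)/def2-SVP to B3LYP/6-31G(d)//B3LYP-D3(BJ)/def2-SVP the barrier, counted from the reactant at its lowest located minimum, rises by 1.4 kcal/mol; both barriers are in electronic energy in the gas phase. For the second, from B3LYP-D3(BJ)/def2-SVP to M06-2X/6-31G(d)//B3LYP-D3(BJ)/def2-SVP the barrier, counted from the reactant at its lowest located minimum, rises by 6.1 kcal/mol; both barriers are in electronic energy in the gas phase. For the third, from B3LYP-D3(BJ)/def2-SVP to M06-2X/def2-TZVP//B3LYP-D3(BJ)/def2-SVP the barrier, counted from the reactant at its lowest located minimum, rises by 2.4 kcal/mol; both barriers are in electronic energy in the gas phase.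

What remains is the medium, beginning with the polar solvent. In one model, going from the gas phase to a conductor-like polarizable continuum model of acetonitrile at B3LYP-D3(BJ)/def2-SVP, in electronic energy, raises the barrier, counted from the reactant at its lowest located minimum, by 1.1 kcal/mol. In the other, going from the gas phase to the SMD (solvation model based on density) continuum model of acetonitrile at B3LYP-D3(BJ)/def2-SVP, in electronic energy, raises the barrier, counted from the reactant at its lowest located minimum, by 1.1 kcal/mol. The aromatic solvent gets the same two tests. With the first model, going from the gas phase to a conductor-like polarizable continuum model of toluene at B3LYP-D3(BJ)/def2-SVP, in electronic energy, moves the barrier, counted from the reactant at its lowest located minimum, by 0.5 kcal/mol: the two values count as about the same. With the second, going from the gas phase to the SMD (solvation model based on density) continuum model of toluene at B3LYP-D3(BJ)/def2-SVP, in electronic energy, moves the barrier, counted from the reactant at its lowest located minimum, by 0.6 kcal/mol: the two values count as about the same.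

Where, then, does the step lead? The step has a reaction energy that comes to 6.6 kcal/mol between the minima at the two ends of the path, in electronic energy at B3LYP-D3(BJ)/def2-SVP in the gas phase. The step also shows a reaction energy that comes to -0.5 kcal/mol between the minima at the two ends of the path, in electronic energy at ωB97M-V/def2-TZVP//B3LYP-D3(BJ)/def2-SVP in the gas phase.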